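`COc1ccc([C:3](C)=[O:4])c(OCc2nc(C)c(C)nc2C)c1.[IrH+:1]<-1<-2<-3<-4<-5([O:7]CC[NH:6]1C)<-[cH]1[cH-]5[cH]2[cH]3[cH]14`

Next to Ir1 we write H1, O7 and N6, with H6 and a methyl group on N6 and a carbon chain running from N6 to O7. Here is the step on our board: `COc1ccc([C:3](C)=[O:4])c(OCc2nc(C)c(C)nc2C)c1.[IrH+:1]<-1<-2<-3<-4<-5([O:7]CC[NH:6]1C)<-[cH]1[cH-]5[cH]2[cH]3[cH]14>>COc1ccc([C@@H:3](C)[OH:4])c(OCc2nc(C)c(C)nc2C)c1.[Ir+:1]<-1<-2<-3<-45([O:7]CC[N:6]5C)<-[cH]5[cH]4[cH-]1[cH]3[cH]25`

The ligands on Ir1 at the start include cyclopentadienyl and an amino alkoxide. The partner is an aryl ketone, with O4 and a methyl group on C3, and its ring carries a methoxy group and an ether arm ending in a trimethylpyrazine. The whole is neutral, as the charges drawn on the metal and on its ring cancel. The two drawn molecules make up one complex at the start and at the end. The origin of both energies and geometries is OrbMol v2, which is a neural network potential. As drawn, C3-H1 and O4-H6 form while Ir1-H1 and N6-H6 break. The step is the reduction of a carbonyl group by an iridium hydride and the amine bound beside it. In the arrangement computed, the aromatic ring on C3 points away from the ring ligand of Ir1.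

The forecaster saw the structures, the type of step, the method and a remark on the start, but no number. The forecaster took the start for an encounter complex already held by a hydrogen bond from H6 to O4, with that gain banked and no cost of assembly in the barrier. It judged the ketone a poor electrophile, as the methoxy and ether groups pushed electron density toward C3 and ring conjugation was partly lost as C3 pyramidalised. It also reasoned that the ether arm crowded C3 and that the unmethylated ring ligand, a weaker donor, left the hydride somewhat less eager to depart. Against this it set the alkoxide O7, a strong donor that supported the hydride and could relieve the electron-poor metal as the amido formed. It pictured a concerted, asynchronous transfer, with the hydride ahead of the proton and charge building on O4 for H6 to neutralise. Losing the strong iridium-hydride bond and the ketone's conjugation seemed to outweigh the new bonds, which made the step mildly uphill toward an unsaturated amido alkoxide holding the alcohol. From this it settled on a moderate barrier and a somewhat late saddle point, with Ir1-H1 only a little stretched and C3-H1 still long.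

Now we follow the hydride along the calculated path. Ir1-H1 is 1.58 Å before the step and 1.85 Å in the transition structure. For Ir1-H1 at the saddle the guess came to 1.73 Å, 0.12 Å too short. C3-H1 is 1.23 Å in the transition state and 1.09 Å after the step. The guess of 1.55 Å for C3-H1 at the saddle point proved 0.32 Å too long. At the saddle point the angle Ir1-H1-C3 comes to 152°. Next we turn to the proton. N6-H6 goes from 1.02 Å before the step to 1.21 Å at the transition state. At the saddle point the angle N6-H6-O4 comes to 167°. At the saddle point the hydride lies nearer to carbon than to the metal but still bridges both, and the proton is on the move. No length is given for O4-H6 in the transition structure, where the method is less certain. O4-H6 is 0.97 Å after the step. We add the heavy atoms to the board. O4-C3 goes from 1.22 Å through 1.33 Å at the saddle to 1.43 Å. At the transition state Ir1-N6 reads 2.08 Å; it is 2.14 Å before the step and 1.93 Å after the step. Ir1-O7 comes to 2.00 Å in the transition structure, against 2.05 Å before the step and 1.97 Å after the step.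

OrbMol v2 approximates ωB97M-V/def2-TZVPD, and a small network taught at that level on like steps corrected the electronic energies. We now draw the energy curve beneath the structures. Barriers are counted from the starting form, as gas-phase electronic energy. The first stretch of our curve is a climb of 24.2 kcal/mol to the saddle point. Just one starting arrangement and conformer of the partners was followed. The forecast of 11.0 kcal/mol for the barrier proved 13.2 kcal/mol too low. The end lies 5.7 kcal/mol above the start. The same curve gives an activation barrier of 18.5 kcal/mol for the way back. The guess for end minus start, 5.0 kcal/mol, ended up 0.7 kcal/mol too low. Zero-point energy is missing from the electronic energies, while a hydrogen moves in this step. Just this one step of the cycle was computed.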